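What sits on and next to the reacting atoms here? You can read that from the step as drawn: `c1ccc([CH:8]=[N+:2]=[N-:3])cc1.C1[CH:4]=[CH:7]1>>c1ccc([C@@H:8]2[N:2]=[N:3][C@@H:7]3C[C@H:4]23)cc1`. The step drawn here, read from left to right, is a 1,3-dipolar cycloaddition of a diazo compound to an alkene.

Start on the left, with phenyldiazomethane. Its carbon end, C8, carries a phenyl ring and one hydrogen. Next along the chain comes N2, which bears the formal plus charge, and then the terminal N3, which bears the formal minus charge. Now the partner, cyclopropene. Its C4 and C7 share the double bond of a three-membered ring; each carries one hydrogen, and each is also bonded to the ring's unlabelled methylene carbon.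

Where do the new bonds go? You pair the two ends of the chain with the two alkene carbons: C8 with C4, and N3 with C7. Two bonds form, then: C8-C4 and N3-C7. What has to give way for them? C8-N2, drawn double, drops to a single bond, and C4-C7, drawn double, drops to a single bond.

And what is new in the product? It has a five-membered ring of C8, N2, N3, C7 and C4, fused to the three-membered ring along C4-C7, with a double bond drawn between N2 and N3. C8 still bears the phenyl ring and its hydrogen, C4 and C7 still bear theirs, and the drawn product carries no formal charges.

Counted from the separated molecules: electronic energies, gas phase, geometries from B3LYP-D3(BJ)/def2-SVP throughout. Between B3LYP-D3(BJ)/def2-SVP and ωB97M-V/def2-TZVP this step's barrier moves by +3.3 kcal/mol: from 6.3 kcal/mol to 9.6 kcal/mol. Over 633 steps of the class, computed alike, that change has a median of +4.0 kcal/mol; its middle eight tenths run from +3.2 kcal/mol to +5.8 kcal/mol: this step lies inside that span. What to allow for on a next step of this class computed alike: 1.8 kcal/mol around the barrier at B3LYP-D3(BJ)/def2-SVP with the class's median added, as in eight of ten or more of these steps. For this step the sum is 10.3 kcal/mol and the barrier at ωB97M-V/def2-TZVP 9.6 kcal/mol: 0.7 kcal/mol apart, within the allowance.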